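`C[Si](C)(C)C[C:2]#[C:1][CH2:6][O:4][C:8](C)=[CH2:5]`

We begin with the ring in which the bonds change: at the saddle point, six reacting atoms, C2, C1, C6, O4, C8 and C5, form it, and they belong to this reaction: `C[Si](C)(C)C[C:2]#[C:1][CH2:6][O:4][C:8](C)=[CH2:5]>>C[Si](C)(C)C[C:2]([CH2:5][C:8](C)=[O:4])=[C:1]=[CH2:6]`.

Let us read the left side first. C6 is bonded to O4, O4 is bonded to C8, and C8 carries a double bond to C5, while C1 and C2 share a triple bond. C2 carries the trimethylsilylmethyl group on both sides of the arrow.

Now the right side. C5-C2 is a new bond and O4-C6 is lost. C8-O4 rises to a double bond, C6-C1 rises to a double bond, and C5-C8 drops to a single bond. C1-C2, triple on the left, is double on the right.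

The step drawn here, read from left to right, is a propargyl Claisen-type [3,3]-sigmatropic rearrangement to an allene.

The saddle point and the minima on both sides come from an optimisation at B3LYP-D3(BJ)/def2-SVP, and each other level is a single point on those geometries. How far does the barrier of this step differ from one level to the next? And how does the reaction energy read at each of them?

Before any energy goes on the board: unless something else is named, an energy here is an electronic energy at B3LYP-D3(BJ)/def2-SVP in the gas phase and a barrier is counted from the reactant at its lowest located minimum.

We now take the other levels one name at a time and ask what each does to the barrier. In electronic energy in the gas phase, the change from B3LYP-D3(BJ)/def2-SVP to B3LYP/6-31G(d)//B3LYP-D3(BJ)/def2-SVP moves the barrier, counted from the reactant at its lowest located minimum, by 0.9 kcal/mol: the two values count as about the same.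

We turn to a different name on a different basis set: in electronic energy in the gas phase, the change from B3LYP-D3(BJ)/def2-SVP to M06-2X/def2-TZVP//B3LYP-D3(BJ)/def2-SVP raises the barrier, counted from the reactant at its lowest located minimum, by 6.3 kcal/mol. On that same basis set with the next name, in electronic energy in the gas phase, the change from B3LYP-D3(BJ)/def2-SVP to ωB97M-V/def2-TZVP//B3LYP-D3(BJ)/def2-SVP raises the barrier, counted from the reactant at its lowest located minimum, by 4.7 kcal/mol.

Two levels remain, which share one name and differ in basis set. For the first of them, in electronic energy in the gas phase, the change from B3LYP-D3(BJ)/def2-SVP to ωB97X-D/6-311+G(d,p)//B3LYP-D3(BJ)/def2-SVP raises the barrier, counted from the reactant at its lowest located minimum, by 3.9 kcal/mol. For the second, in electronic energy in the gas phase, the change from B3LYP-D3(BJ)/def2-SVP to ωB97X-D/def2-SVP//B3LYP-D3(BJ)/def2-SVP raises the barrier, counted from the reactant at its lowest located minimum, by 6.0 kcal/mol.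

With the shifts on the board, what are the barriers themselves? Level after level on the same structures (the saddle point and the minima on both sides, from B3LYP-D3(BJ)/def2-SVP), the barrier in electronic energy above the reactant at its lowest located minimum in the gas phase reads 27.8 kcal/mol at B3LYP-D3(BJ)/def2-SVP, 28.7 kcal/mol at B3LYP/6-31G(d), 34.1 kcal/mol at M06-2X/def2-TZVP, 32.5 kcal/mol at ωB97M-V/def2-TZVP, 31.7 kcal/mol at ωB97X-D/6-311+G(d,p) and 33.8 kcal/mol at ωB97X-D/def2-SVP.

Now the other end of the path, from the reactant to the product. At the geometry's own level we write down a -22.0 kcal/mol reaction energy at B3LYP-D3(BJ)/def2-SVP in the gas phase, in electronic energy, between the reactant and the product, each at its lowest located minimum. Beside it goes a -18.7 kcal/mol reaction energy at B3LYP/6-31G(d)//B3LYP-D3(BJ)/def2-SVP in the gas phase, in electronic energy, between the reactant and the product, each at its lowest located minimum. The next entry on the board is a -15.4 kcal/mol reaction energy at M06-2X/def2-TZVP//B3LYP-D3(BJ)/def2-SVP in the gas phase, in electronic energy, between the reactant and the product, each at its lowest located minimum, and then comes a -18.9 kcal/mol reaction energy at ωB97M-V/def2-TZVP//B3LYP-D3(BJ)/def2-SVP in the gas phase, in electronic energy, between the reactant and the product, each at its lowest located minimum. The two levels with the shared name close the list, with a -22.1 kcal/mol reaction energy at ωB97X-D/6-311+G(d,p)//B3LYP-D3(BJ)/def2-SVP in the gas phase, in electronic energy, between the reactant and the product, each at its lowest located minimum and then a -22.1 kcal/mol reaction energy at ωB97X-D/def2-SVP//B3LYP-D3(BJ)/def2-SVP in the gas phase, in electronic energy, between the reactant and the product, each at its lowest located minimum.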